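The bonds to make and break are read off `C[SiH:8](C)[CH2:3][C:7](c1ncco1)=[O:9]>>C[SiH:8](C)[O:9][C:7](c1ncco1)=[CH2:3]`: Si8-O9 forms and Si8-C3 breaks. As drawn, from left to right, this step is a 1,3-shift of a silyl group from carbon to oxygen. The reactant `C[SiH:8](C)[CH2:3][C:7](=[O:9])c1ncco1` is a ketone. Its carbonyl carbon C7 carries a double bond to O9, a single bond to the methylene carbon C3, and a five-membered oxazole ring. That ring holds one nitrogen, one oxygen and three carbons, and it is joined to C7 through the ring carbon that stands between the ring nitrogen and the ring oxygen. C3 bears two hydrogens and has two heavy neighbours, Si8 and C7. Si8 bears two methyl groups, one hydrogen and C3. O9 is bound to C7 alone, and along the chain Si8-C3-C7-O9 silicon and oxygen stand three bonds apart. Neither side of the reaction carries a formal charge. Besides the bond that forms and the bond that breaks, two bonds between the reacting atoms change their order: C3-C7 rises to a double bond, and C7-O9 drops to a single bond. The oxazole ring, the two methyl groups and the hydrogen on Si8 are drawn alike on both sides. The product `[CH2:3]=[C:7]([O:9][SiH:8](C)C)c1ncco1` is a silyl enol ether. New in it are the link from silicon to oxygen and the double bond between C3 and C7: C3 is now a methylene end, C7 bears C3, O9 and the ring, and O9 bridges C7 and Si8. Both barriers are electronic energies in the gas phase, counted from the reactant at its lowest located minimum, on geometries from B3LYP-D3(BJ)/def2-SVP. The barrier of this step: 36.8 kcal/mol at B3LYP-D3(BJ)/def2-SVP; 34.8 kcal/mol at B3LYP-D3(BJ)/def2-TZVP; the move, -2.0 kcal/mol. The 118 steps of its class computed alike show -1.6 kcal/mol in the median for that change, eight of ten between -2.1 kcal/mol and -1.2 kcal/mol: this step lies inside that span. The barrier at B3LYP-D3(BJ)/def2-SVP with the class's median added came within 0.5 kcal/mol of the barrier at B3LYP-D3(BJ)/def2-TZVP in eight of ten or more of these steps: allow for as much on a next step of the class. On this step itself 36.8 kcal/mol with the median added gives 35.2 kcal/mol, 0.4 kcal/mol from the 34.8 kcal/mol at B3LYP-D3(BJ)/def2-TZVP: within that allowance; without the median added the miss is 2.0 kcal/mol; this step is one of the 118 steps counted.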